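A sulfur bearing a methyl group and an oxygen, a methylene group beside that sulfur, and beyond it an alkene carbon with a furan ring: those are the groups in front of you in `C[S@:6]([CH2:9][C:4](c1ccco1)=[CH2:5])=[O:8]>>C[S:6][O:8][CH2:5][C:4](c1ccco1)=[CH2:9]`.

The step drawn here, read from left to right, is a [2,3]-sigmatropic rearrangement of an allylic sulfoxide or selenoxide (the Mislow-Evans type).

What exactly is the reactant? S6 carries the methyl group, the oxygen O8 and the methylene carbon C9, and it is drawn with a defined configuration. C9 is bonded to C4. C4 is an alkene carbon: it bears the furan ring, attached through the ring carbon next to the furan oxygen, and it is joined to the terminal methylene carbon C5 by a double bond. C5 bears two hydrogens and no other group. None of the bonds of the furan ring stands among those that change.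

Which bonds do change? One bond forms and one breaks. C5-O8 forms, joining the oxygen to the terminal alkene carbon. C9-S6 breaks, and the sulfur parts from its methylene carbon. Three further bonds change their order: C4-C9 rises to a double bond, C5-C4 drops to a single bond, and S6-O8 drops to a single bond. Which atoms react? S6, O8, C5, C4 and C9, and at the saddle point these form a ring of five atoms.

What is new in the product? C5 now bears the oxygen O8, C9 is now the terminal methylene carbon on C4, and S6 bears only the methyl group and O8.

Gas phase, electronic energies, barriers from the reactant at its lowest located minimum; the geometries come from B3LYP-D3(BJ)/def2-SVP.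

The barrier of this step: 13.8 kcal/mol at B3LYP-D3(BJ)/def2-SVP; 20.1 kcal/mol at B3LYP-D3(BJ)/def2-TZVP; the move, +6.3 kcal/mol.

The class's own record, 99 steps computed alike: a median move of +5.9 kcal/mol, eight of ten from +2.4 kcal/mol to +7.2 kcal/mol: this step lies inside that span.

A next step of this class computed alike: its barrier at B3LYP-D3(BJ)/def2-SVP plus the class's median, give or take 3.5 kcal/mol, is what to expect at B3LYP-D3(BJ)/def2-TZVP: it held in eight of ten or more of these steps.

This step's own sum, 19.7 kcal/mol, misses its barrier at B3LYP-D3(BJ)/def2-TZVP by 0.4 kcal/mol: within the allowance; with nothing added the two barriers lie 6.3 kcal/mol apart; this step is one of the 99 steps counted.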